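`Clc1ccccc1-c1ccc[c:8]([N:2]=[N+:7]=[N-:4])[n:3]1`

Let us begin with the left-hand structure on the board: a six-membered ring holding one nitrogen, N3, with a substituted carbon on each side of it. Here is the step as drawn: `Clc1ccccc1-c1ccc[c:8]([N:2]=[N+:7]=[N-:4])[n:3]1>>Clc1ccccc1-c1ccc[c:8]2[n:2][n:7][n:4][n:3]12`. C8 carries the azide chain, running N2, N7, N4, with the formal positive charge on N7 and the formal negative charge on N4. The carbon on the other side of N3 carries a phenyl ring, with a chlorine on the position next to its point of attachment. So N4 at the end of the chain and the ring nitrogen N3 belong to one molecule, joined through the chain and C8. On the right, N3-N4 is a new bond. The product on the right has a five-membered ring fused to the six-membered one.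

The step drawn here, read from left to right, is an azide-tetrazole ring closure.

Now the questions for the board. How high is the saddle point, and from where do we count it? What happens to that number when the geometries stay as they are and only the level of the energy changes? And where does the step end up?

We fix our convention here: what follows is electronic energy at ωB97M-V/def2-TZVP on geometries from B3LYP-D3(BJ)/def2-SVP in the gas phase wherever nothing else is named, with each barrier counted from the reactant at its lowest located minimum. The ring closure has a barrier in electronic energy above the reactant at its lowest located minimum at ωB97M-V/def2-TZVP//B3LYP-D3(BJ)/def2-SVP in the gas phase that comes to 19.9 kcal/mol.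

Next, the starting point of the count. The left-hand side of this step is one molecule. The minimum at the reactant end of the path is a starting point of its own, and from it we count a barrier in electronic energy above the minimum at the reactant end of the path at ωB97M-V/def2-TZVP//B3LYP-D3(BJ)/def2-SVP in the gas phase that comes to 19.9 kcal/mol.

Now we keep the geometries and change the level. Side by side, the barrier in electronic energy above the reactant at its lowest located minimum in the gas phase, always with the saddle point and the minima on both sides as optimised at B3LYP-D3(BJ)/def2-SVP, comes to 20.5 kcal/mol at B3LYP-D3(BJ)/def2-SVP, 18.6 kcal/mol at B3LYP/6-31G(d), 20.2 kcal/mol at B3LYP-D3(BJ)/def2-TZVP, 20.6 kcal/mol at ωB97X-D/6-311+G(d,p) and 19.9 kcal/mol at ωB97M-V/def2-TZVP.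

We can also take the levels one at a time, each against the level of the geometries. Set against B3LYP-D3(BJ)/def2-SVP, B3LYP/6-31G(d)//B3LYP-D3(BJ)/def2-SVP lowers the barrier, counted from the reactant at its lowest located minimum, by 1.9 kcal/mol, both in electronic energy in the gas phase. Next, set against B3LYP-D3(BJ)/def2-SVP, B3LYP-D3(BJ)/def2-TZVP//B3LYP-D3(BJ)/def2-SVP moves the barrier, counted from the reactant at its lowest located minimum, by 0.3 kcal/mol, which counts as about the same, both in electronic energy in the gas phase. And then, set against B3LYP-D3(BJ)/def2-SVP, ωB97X-D/6-311+G(d,p)//B3LYP-D3(BJ)/def2-SVP moves the barrier, counted from the reactant at its lowest located minimum, by 0.1 kcal/mol, which counts as about the same, both in electronic energy in the gas phase.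

Where does the step lead, going from the left-hand structure to the right-hand one? The closure has a reaction energy in electronic energy between the minima at the two ends of the path at B3LYP-D3(BJ)/def2-SVP in the gas phase that comes to 2.4 kcal/mol. It also has a reaction energy in electronic energy between the minima at the two ends of the path at ωB97M-V/def2-TZVP//B3LYP-D3(BJ)/def2-SVP in the gas phase that comes to -3.2 kcal/mol.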